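Trust the drawing first, and nothing else: `C[C:1]1=[C:6](N)[C@H:3]([O:5]O)C1>>C[C@:1]1([O:5]O)C[CH:3]=[C:6]1N`. On the left a methyl group sits on C1, an amino group sits on C6, and a hydroperoxy group is attached to C3 through O5. A methylene carbon links C3 back to C1. The ring as drawn has four atoms. C1 and C6 share the double bond on the left; on the right O5 stands on C1, and the double bond lies between C3 and C6. So the C1-O5 bond forms, the C3-O5 bond breaks, C6-C1 drops to a single bond, and C3-C6 rises to a double bond.

What should one make of that from the structures alone? The forecaster pictured the oxygen passing from one end of the allyl unit to the other through a bridged transition state. The forecaster judged the shift difficult because the oxygen would have to span two carbons held apart by the ring. It reasoned that the step should run uphill to a less substituted double bond, and it expected a late transition state from that. The forecaster argued that the oxygen would have to pull away from C3 before reaching across to C1, so C3-O5 should change before C1-O5. With one bridged saddle and no intermediate, the path was expected to run in one stage.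

Now to the calculation. For what follows, barriers are counted from the minimum at the reactant end of the path; unless something else is named they are given in electronic energy, in the gas phase, at B3LYP-D3(BJ)/def2-SVP, and bond orders are Wiberg bond orders in the IAO basis.

Where does O5 stand between C1 and C3 at the opening of the stretch? At 1% of the stretch of the path in which the bonds change the electronic energy at B3LYP-D3(BJ)/def2-SVP in the gas phase is 28.9 kcal/mol above the minimum at the reactant end of the path, with C1-O5 at 2.47 Å (bond order 0.05), C3-O5 at 1.50 Å (0.88).

Does O5 stop anywhere on the way, at an intermediate? The blind forecast that the path would run in one stage holds: the path runs in one stage.

Where does the saddle lie along that stretch? The transition state comes at 48% of the stretch of the path in which the bonds change.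

And what do the bond orders say of its position? The blind forecast that the transition state would be late does not hold: the two forming and breaking bonds have made 48% of their change in bond order at the transition state, on average: by that measure (under 40% early, over 60% late) it is central; where it lies on the way, in per cent of the stretch, is another measure.

Which of C3-O5 and C1-O5 moves ahead of the other? The blind forecast that C3-O5 would change before C1-O5 along the path stays open: the calculation does not settle it.

How high is the saddle, then? The calculation gives a 60.4 kcal/mol barrier in electronic energy above the minimum at the reactant end of the path at ωB97M-V/def2-TZVP//B3LYP-D3(BJ)/def2-SVP in the gas phase. The path itself carries a 56.6 kcal/mol barrier in electronic energy above the minimum at the reactant end of the path at B3LYP-D3(BJ)/def2-SVP in the gas phase. The blind forecast of 38.0 kcal/mol for the barrier in electronic energy above the minimum at the reactant end of the path at B3LYP-D3(BJ)/def2-SVP in the gas phase lies 18.6 kcal/mol under the calculated value.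

And where has O5 gone near the close of the stretch, between C3 and C1? At 99% of the stretch of the path in which the bonds change the electronic energy at B3LYP-D3(BJ)/def2-SVP in the gas phase is 24.2 kcal/mol above the minimum at the reactant end of the path, with C1-O5 at 1.55 Å (bond order 0.85), C3-O5 at 2.58 Å (0.04).

At 99% of that stretch the path is not yet at its end: the energy there lies 24.0 kcal/mol above the minimum at the product end of the path. The calculation finds a reaction energy of 0.2 kcal/mol in electronic energy between the minima at the two ends of the path at B3LYP-D3(BJ)/def2-SVP in the gas phase.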